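A: In `c1(Cn2c3c(nc2[C@@]([O-:6])(OC)[NH+:1]2CCCC2)cccc3)ccccc1.c1ccc[nH:9][c:7]1=[O:2]>>c1c2nc([C@]([OH:6])([N:1]3CCCC3)OC)n(c2ccc1)Cc1ccccc1.c1c[c:7]([OH:2])[n:9]cc1`, where does each of H9 and H1 stand at the saddle point?

B: Take the drawing apart. Which bonds change?

A: Two bonds form, O6-H9 and H1-O2, and two break, N1-H1 and N9-H9. O2-C7 becomes single.

B: What sits on the reacting atoms?

A: In the substrate, O6 carries a formal negative charge and N1 a formal positive one. Both are bonded to one tetrahedral carbon, which also bears a methoxy group and a benzimidazole ring with a benzyl group on nitrogen. N1 holds H1. In the pyridone, N9 holds H9, and C7 joins N9 to O2.

B: So the pyridone has one hydrogen to hand over at N9 and one oxygen to take up another at O2. What do the products look like?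

A: In the products, O6 bears the former H9, O2 bears the former H1, N1 is neutral, and N9 bears no hydrogen.

A: As drawn, the step is a proton relay via 2-pyridone that turns a zwitterionic tetrahedral adduct into the neutral one.

B: Two questions are open. How far is H9 from O6 and from N9 at the saddle point? And how far is H1 from N1 and from O2?

A: For H9 the computation gives an O6-H9 separation of 1.14 Å in the transition state and N9-H9 at 1.37 Å in the transition structure. For H1 it has N1-H1 of length 1.11 Å at the saddle point and H1-O2 at 1.46 Å at the saddle point.

B: What stands beside those lengths in the other two pictures?

A: The reactants have an N1-H1 length of 1.04 Å at the reactant end of the path and N9-H9 at 1.04 Å in the path's first minimum. The products have O6-H9 measuring 1.00 Å at the path's end and H1-O2 at 1.01 Å at the end of the path.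

B: And what do the bond orders say?

A: Bond orders are Wiberg values, taken from GFN2-xTB. Around H9, the computed structure shows O6-H9 with a bond order of 0.54 at the transition state and N9-H9 with a bond order of 0.34. Around H1, it shows N1-H1 with a bond order of 0.68 and H1-O2 with a bond order of 0.21.

B: What of the carbon-oxygen bond in the pyridone?

A: That part of the structure has O2-C7 with a bond order of 1.39.

B: How high is the barrier for all this?

A: Energies are gas-phase free energy (298 K and 1 atm, Grimme's treatment of low modes), measured from the starting minimum, except where stated; in that minimum the molecules lie together as one complex. The source of both geometries and energies is OrbMol v2 (a neural network potential). For this step the computation gives a 3.0 kcal/mol barrier. The barrier rests on a single starting conformer.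

B: And where do the two sides of the step stand against each other?

A: The computed step comes with a reaction energy that comes to 0.4 kcal/mol between the path's two minima, the products lying together as one complex. The potential imitates ωB97M-V/def2-TZVPD. A correction fitted to DFT on related steps lowered the energy of the saddle point by three tenths of a kcal/mol.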